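Question: for the two computed reactions drawn below, what goes in, which bonds change, and what does the calculation find for each of them and for the two side by side?

Answer. The first reaction is `N/[CH:9]=[CH:4]\N.[H]/[N:3]=[N:6]/[C-:10]=[NH2+]>>N[C:10]1=[N:6][NH:3][CH:4](N)[CH:9]1N`, and the second reaction is `[H]/N=C1/C[C@H:12]2[CH-:11][N@@+:7]12C>>[H]/N=C1/C[CH:12]=[CH:11][N:7]1C`.

Two molecules go into the first reaction. One is `N/[CH:9]=[CH:4]\N`, an alkene of two carbon atoms. C9 and C4 are joined by a double bond, and each of them bears one amino group and one hydrogen atom. The other is `[H]/[N:3]=[N:6]/[C-:10]=[NH2+]`, a chain of four heavy atoms. At one end stands N3, which bears a hydrogen atom and is doubly bonded to N6. N6 is singly bonded to C10. C10 is drawn with a formal negative charge and with a double bond to the terminal nitrogen, which bears two hydrogen atoms and a formal positive charge.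

Two bonds form: C9-C10 forms between one alkene carbon and the charged carbon, and C4-N3 forms between the other alkene carbon and the nitrogen that bears the hydrogen atom. With these two bonds a ring of five atoms is closed, made up of C10, N6, N3, C4 and C9. Inside it C4-C9 drops to a single bond, and N3-N6 drops to a single bond. The product `N[C:10]1=[N:6][NH:3][CH:4](N)[CH:9]1N` has a double bond between C10 and N6, drawn where the chain had a single one. The nitrogen outside the ring on C10, doubly bonded and positive at the start, is a plain amino group at the end. No formal charge is left in the product, and no bond breaks. Three amino groups stand on the ring, one each on C10, C4 and C9, and N3 keeps its hydrogen atom.

The first reaction's barriers are counted from the separated molecules, the second's from the minimum at the reactant end of the path; all stand at ωB97M-V/def2-TZVP on geometries from B3LYP-D3(BJ)/def2-SVP in the gas phase. Temperature 298.15 K; zero-point and thermal terms from a frequency calculation at B3LYP-D3(BJ)/def2-SVP. The barrier of the first reaction, kind by kind, in kcal/mol: 3.4 (electronic energy), 5.5 (with zero-point energy), 4.3 (enthalpy), 18.7 (free energy, harmonic, 1 atm), 16.6 (free energy, low modes after Grimme, 1 M).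

One molecule goes into the second reaction, `[H]/N=C1/C[C@H:12]2[CH-:11][N@@+:7]12C`. It holds two fused rings. A ring of three atoms is made of N7, C11 and C12. A ring of four atoms is made of N7, C12, a methylene group and a carbon atom that bears an exocyclic imino group, a nitrogen doubly bonded to that carbon and carrying one hydrogen atom. The two rings share the bond N7-C12. N7 has four bonds, to C11, to C12, to the imino carbon and to a methyl group, and is drawn with a formal positive charge. C11 bears one hydrogen atom and a formal negative charge, and it is bonded directly to the positive N7.

One bond breaks: N7-C12 breaks, the bond common to the two rings. C11-C12 rises to a double bond. With the shared bond gone, the two rings are one ring of five atoms in the product `[H]/N=C1/C[CH:12]=[CH:11][N:7]1C`, running from N7 over C11, C12, the methylene group and the imino carbon back to N7. N7 now has three bonds and C11 has a double bond to C12, and neither is drawn with a formal charge.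

The second reaction's barrier in kcal/mol: electronic energy 9.5; with zero-point energy 8.7; enthalpy 8.5; free energy (harmonic, 1 atm) 8.9; free energy (low modes after Grimme, 1 M) 8.9. Moving the standard state from 1 atm to 1 M lowers the free-energy barrier by 1.9 kcal/mol at 298.15 K (RT ln 24.46) where two molecules become one saddle point, as in the first reaction, and leaves it as it is where one species goes in, as in the second reaction. What is left of the last step once the standard state is set aside, -0.2 in the first reaction and 0.0 kcal/mol in the second, is the low modes' treatment after Grimme.

Read off the drawings, the two reactions are alike in several points. Each starts from a species drawn with a formal negative charge on carbon and a formal positive charge on nitrogen, and each ends in a product drawn without formal charges. Each ends in a ring of five atoms that holds nitrogen and one double bond. In each, the hydrogen atoms stay on the atoms that bore them at the start. They differ in much else. The first reaction builds its ring from two open chains and forms two bonds while breaking none; the second reaction has its rings at the start and breaks one bond while forming none. The first product carries three amino groups and two ring nitrogens next to each other; the second carries a methyl group, an imino group and one ring nitrogen.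

Counting what goes in, the first reaction starts from two molecules, the second reaction from one; in neither is a hydrogen among the atoms whose bonds form or break. For the ring closure of two chains and the ring opening of the bicycle set side by side, the second reaction's barrier is the higher by 6.1 kcal/mol in electronic energy and the lower by 7.7 kcal/mol in free energy (low modes after Grimme, 1 M): the two have changed places. Among computed reactions that start likewise from two partners, +14.4 kcal/mol is the first reaction's step from enthalpy to free energy (harmonic, 1 atm); the 2,807 reactions from two molecules have a median of +12.4, with the first tenth at +10.6 and the last at +13.9 kcal/mol: it lies above the last. Held against its own kin, the second reaction's step from enthalpy to free energy (harmonic, 1 atm), +0.4 kcal/mol, lies between the first and the last tenth of the 665 reactions from one molecule, with no hydrogen among the atoms whose bonds form or break, whose changing bonds close a ring of three: median +0.5, first and last tenth -0.3 and +1.3 kcal/mol. With two molecules going in on one side and one on the other, going from enthalpy to free energy (harmonic, 1 atm) moves the first reaction's barrier by +14.4 and the second reaction's by +0.4 kcal/mol: the first reaction's step is the higher by 14.0 kcal/mol. Two molecules are one structure at the saddle point where C9-C10 and C4-N3 form: the first reaction's step from enthalpy to free energy (harmonic, 1 atm), +14.4 kcal/mol, by its parts: +10.7 from translation, +5.5 from rotation, -1.8 kcal/mol from vibrations. One molecule, in which N7-C12 breaks, is still one structure at its saddle point: the second reaction's step from enthalpy to free energy (harmonic, 1 atm), +0.4 kcal/mol, by its parts: 0.0 from translation, 0.0 from rotation, +0.4 kcal/mol from vibrations. Side by side, of the two steps from enthalpy to free energy, the motion of whole molecules (translation and rotation) gives +16.2 in the first reaction and 0.0 kcal/mol in the second reaction: in the first reaction the vibrations give back a part of what the lost motion costs. As in 100 of 100 pairs of this kind, the reaction from two molecules has the higher step from enthalpy to free energy. At the saddle point the two partners are one structure: what were free motions of two whole molecules are vibrations of one; that costs entropy, and so free energy at 298.15 K.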